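`O=[N+]([O-])c1cccc([C@H:9]2[CH:7]=[CH:6][CH2:2][S@@:1](=O)[O:5]2)c1>>O=[N+]([O-])c1cccc(/[CH:9]=[CH:7]/[CH:6]=[CH2:2])c1.O=[S:1]=[O:5]`

`COC[C@H:9]1[CH:7]=[CH:6][CH2:2][S@@:1](=O)[O:5]1>>COC/[CH:9]=[CH:7]/[CH:6]=[CH2:2].O=[S:1]=[O:5]`

One class holds both reactions shown: taken from left to right as drawn, either one is a retro-hetero-Diels-Alder loss of sulfur dioxide from a sultine to a diene.

The single change between the two structures is one group: the 3-nitrophenyl member has a benzene ring with a nitro group at a meta position, and the methoxymethyl member has a methylene carrying a methoxy group. The left-hand side of each reaction holds one molecule, a sultine. Its six-membered ring runs through S1, C2, C6, C7, C9 and O5, and S1 also carries a doubly bonded oxygen. The right-hand side of each reaction holds two molecules, a diene and sulfur dioxide, and the ring is gone. The same changes apply to both members. Two bonds break: C2-S1 breaks, and C9-O5 breaks. C2-C6 rises to a double bond, C7-C9 rises to a double bond, and O5-S1 rises to a double bond. C6-C7 drops to a single bond. The diene is thus the chain of C2, C6, C7 and C9, with C2 as its methylene end, and S1 and O5 leave in the sulfur dioxide. The changed group sits directly on C9, an atom whose bonds change, on each side of the reaction. On the left-hand side, C9 is the ring carbon bonded to O5 and C7. On the right-hand side, C9 is the substituted end of the diene.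

One definition serves both members: right-hand side less left-hand side, taken between the separate, relaxed molecules of the two sides; which member has the lower, that is the more negative, reaction energy is said only for differences above 1.0 kcal/mol; the four reaction energies are computed at B3LYP-D3(BJ)/def2-SVP for the gas phase; the structures of reactants and products were optimised once, at B3LYP-D3(BJ)/def2-SVP, and their harmonic frequencies come from that level too; free energy is meant at 298.15 K, with each molecule as an ideal gas at 1 atm; one molecule ends as two in both reactions: translation and rotation are gained at the cost of vibration, a gain of entropy that the free energy counts and the electronic energy does not.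

Taken in electronic energy, the reaction energy is 10.4 kcal/mol in the 3-nitrophenyl member's case and 16.2 kcal/mol in the methoxymethyl member's; the two differ by 5.8 kcal/mol, with the 3-nitrophenyl member the lower.

The 3-nitrophenyl member has a reaction energy of -6.2 kcal/mol in free energy, the methoxymethyl member one of -0.8 kcal/mol, so that the 3-nitrophenyl member lies 5.4 kcal/mol lower.

Subtracting the 3-nitrophenyl member's reaction energy from the methoxymethyl member's gives the energy of a formal exchange: the methoxymethyl member's reaction forwards, the 3-nitrophenyl member's backwards.

The 3-nitrophenyl member's reaction energy shifts by -16.6 kcal/mol between electronic energy and free energy; the methoxymethyl member's shifts by -17.0 kcal/mol; the difference reads +5.8 kcal/mol in electronic energy and +5.4 kcal/mol in free energy and so changes by 0.4 kcal/mol.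

Within the class (240 counted pairs from 221 reactions), by size, reaction energies shift by 16.3 kcal/mol in the median and differences change by 0.4 kcal/mol; eight in ten differences change by no more than 0.7 kcal/mol; of 132 pairs with a lower member in electronic energy, that member is still the lower in free energy in 121, the other one in none, and the call is too close in 11; this pair was itself counted.

If the pair is a new one of this class, the difference in electronic energy is kept as the estimate in free energy, with 0.7 kcal/mol either way covering eight cases out of ten; the ranking is kept in 121 of 132 ranked pairs; the 0.4 kcal/mol of a difference compares with 16.3 kcal/mol for a reaction energy on its own: at least double; the counts compare one setting with the other and give no verdict on the harmonic treatment.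

The rule, applied to this pair, misses by 0.4 kcal/mol, within the 0.7 kcal/mol allowed; and the 3-nitrophenyl member keeps the lower reaction energy from electronic energy to free energy.

How often such an estimate holds was counted on some computed cases of the class; for further cases it may hold less often.

Oxidised sulfur needs a larger basis than def2-SVP. B3LYP-D3(BJ)/def2-SVP puts the electronic reaction energies too high: on the same geometries ωB97M-V/def2-TZVP gives +5.5 kcal/mol for the 3-nitrophenyl member and +10.0 kcal/mol for the methoxymethyl member.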